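The bonds to be made and broken between the labelled atoms are read off the reaction as drawn, `[cH:6]1[cH:7][n:2][n:11][cH:10][n:3]1.CS(=O)(=O)[C:1](C)=[CH2:5]>>CS(=O)(=O)[C@@:1]1(C)[C@@H:10]2[N:11]=[N:2][C@@H:7]([CH:6]=[N:3]2)[CH2:5]1`. The step drawn here, read from left to right, is a Diels-Alder reaction of an azine with an alkene. The azine `[cH:6]1[cH:7][n:2][n:11][cH:10][n:3]1` is a six-membered ring of three carbon and three nitrogen atoms, running C6, C7, N2, N11, C10, N3 and back to C6. N2 and N11 are direct neighbours, while N3 stands between C10 and C6. Each of the three ring carbons carries one hydrogen and no other group. The alkene `[CH2:5]=[C:1](C)S(C)(=O)=O` has its double bond between C1 and C5. C5 is a methylene end with two hydrogens. C1 carries a methyl group and a methylsulfonyl group, and the sulfur of that group is bonded directly to C1, so C1 has no hydrogen.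

The azine reacts at C7 and C10, which are separated by two atoms on either path round the ring: N2 and N11 on one, C6 and N3 on the other. C7 has N2 and C6 as ring neighbours, and C10 has N11 and N3. Two bonds form. C7-C5 joins the ring carbon next to N2 to the methylene end, and C10-C1 joins the ring carbon between two nitrogen atoms to the alkene carbon that bears the methyl and methylsulfonyl groups. No bond breaks in the step as drawn, and seven bonds change their order. C5-C1 drops to a single bond. In the ring, C7-N2 drops to a single bond, as do N11-C10, C6-C7 and C10-N3. N2-N11 rises to a double bond, and C6-N3 rises to a double bond.

The product `C[C@@:1]1(S(C)(=O)=O)[CH2:5][C@@H:7]2[CH:6]=[N:3][C@H:10]1[N:11]=[N:2]2` keeps every atom of both reactants. It is bicyclic, with C7 and C10 as bridgeheads, each bearing one hydrogen. Three bridges of two atoms link them: N2 and N11, joined by a nitrogen-nitrogen double bond; C6 and N3, joined by a carbon-nitrogen double bond; and C5 and C1, joined by a single bond. Each pair of bridges, with C7 and C10, makes up a six-membered ring. C1 now bears four carbon or sulfur neighbours: the methyl group, the sulfur, C5 and C10.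

A bond's progress is the share made of its change in Wiberg bond order from end to end of the path; the energies, electronic, in the gas phase, at B3LYP-D3(BJ)/def2-SVP, count from the complex of the two partners. 25.6 kcal/mol is the barrier, -4.5 kcal/mol the reaction energy. The saddle point in numbers: C7-C5 2.07 Å (bond order 0.45) and C10-C1 2.18 Å (bond order 0.38). At the saddle point the two forming bonds have come 44% of their way on the mean; its class, 210 steps computed alike, has a median of 42%, with eight of ten from 39% to 44%: this step lies at the upper edge of that span, within a point of its end. These steps split at their median reaction energy, -7.0 kcal/mol: the more downhill half has its saddle points at a median of 41%, the other half at 43%: in this class the bonds have come less far at the saddle points of the more downhill steps; this step is of the less downhill half. From class to class: of the 87 classes computed alike, the third whose median reaction energies are the most downhill (-107.9 kcal/mol to -31.5 kcal/mol) has its classes' saddle points at a median of 27%, the middle third 39%, the third at the uphill end (-9.5 kcal/mol to +39.7 kcal/mol) 51%; this step's class, at -7.0 kcal/mol, is of the last third; for related steps textbooks know this direction, the more downhill the earlier the saddle point, as the Hammond postulate. A next step of this step's class has 3 points to allow for around the class's median: eight of ten or more of its steps keep within that; less far the more downhill that next step is. At the more reliable ωB97M-V/def2-TZVP the median reaction energy for this step's class would be about -13 kcal/mol in place of -7.0 kcal/mol.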